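`[H]/[C-:8]=[N+:1](/O)[C:3](C)(C)N`

Two bonds carry this step: C3-C8 forms and C3-N1 breaks. The starting structure `[H]/[C-:8]=[N+:1](/O)[C:3](C)(C)N` has the carbon C3, which bears two methyl groups and an amino group, attached to the positively charged nitrogen N1. That nitrogen also holds a hydroxyl group and is doubly bonded to C8, a carbon drawn with a negative charge and a single hydrogen. In the product `C[C:3](C)(N)/[CH:8]=[N:1]\O` the whole C3 group has moved over to the neighbouring atom C8. The formal charges are gone, and the double bond between C8 and N1 stays as drawn, with the hydroxyl group still on nitrogen. So a carbon substituent migrates from one atom to the atom next door, and a charge-separated species turns into a neutral oxime.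

For somebody planning a route, the practical questions are plain. How high is the barrier for such a shift? And how far does the number depend on the level of theory chosen to evaluate it? The saddle point and the minima on both sides of it were optimised at B3LYP-D3(BJ)/def2-SVP. Every other level named below is a single point on those same structures.

A word on conventions is needed ahead of any energy: barriers are counted from the minimum at the reactant end of the path; unless something else is named they are given in electronic energy, in the gas phase, at B3LYP-D3(BJ)/def2-SVP.

As for the height of the climb, with the saddle point and the minima on both sides kept as optimised at B3LYP-D3(BJ)/def2-SVP, the barrier in electronic energy above the minimum at the reactant end of the path in the gas phase comes to 43.4 kcal/mol at B3LYP-D3(BJ)/def2-SVP, 43.7 kcal/mol at B3LYP/def2-SVP and 47.4 kcal/mol at M06-2X/def2-TZVP.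

What about the energy between the two ends of the path? At the geometry's own level the calculation finds a -33.9 kcal/mol reaction energy in electronic energy between the minima at the two ends of the path at B3LYP-D3(BJ)/def2-SVP in the gas phase. Leaving out the dispersion term leads to a -34.0 kcal/mol reaction energy in electronic energy between the minima at the two ends of the path at B3LYP/def2-SVP//B3LYP-D3(BJ)/def2-SVP in the gas phase. The third level returns a -33.8 kcal/mol reaction energy in electronic energy between the minima at the two ends of the path at M06-2X/def2-TZVP//B3LYP-D3(BJ)/def2-SVP in the gas phase.

Now the shifts in the barrier against the geometry's own level, in the same order of levels. On the dispersion correction, at B3LYP-D3(BJ)/def2-SVP, in electronic energy, the D3(BJ) dispersion term moves the barrier, counted from the minimum at the reactant end of the path, by 0.3 kcal/mol, which counts as about the same. For the remaining level, set against B3LYP-D3(BJ)/def2-SVP, M06-2X/def2-TZVP//B3LYP-D3(BJ)/def2-SVP raises the barrier, counted from the minimum at the reactant end of the path, by 3.9 kcal/mol, both in electronic energy in the gas phase.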